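`C/[N+:5]([CH2-:3])=[CH:6]\[C:7](C)=O.c1cncc([C:9]#[CH:4])c1>>C[N:5]1[CH2:3][C:9](c2cccnc2)=[CH:4][C@H:6]1[C:7](C)=O`

`C[N+:5](=[CH2:6])[CH2-:3].c1cncc([C:9]#[CH:4])c1>>C[N:5]1[CH2:6][CH:4]=[C:9](c2cccnc2)[CH2:3]1`

The pair shown is made of two reactions of a single class: from left to right as drawn, a 1,3-dipolar cycloaddition of an azomethine ylide to an alkyne each time.

Same in both members: the left-hand side holds two molecules, and one of them is the same alkyne, with C4 triple-bonded to C9, a pyridine ring on C9 and a hydrogen on C4. The other is the ylide, a chain C3-N5-C6 with a methyl group on N5. Formal charges on it: positive on N5, negative on C3. C6-N5 is drawn double there. The right-hand side is one molecule in each member, a five-membered ring running N5, C3, C9, C4, C6 and back to N5, with no formal charges left. Two bonds form: C6-C4 and C3-C9. C4-C9 is a double bond on the right, and C6-N5 is a single bond there. Nothing breaks outright as drawn.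

The one group that changes is the group on C6. In the acetyl member it is an acetyl group, joined to C6 through its carbonyl carbon C7. In the hydrogen member a hydrogen stands in that place, which makes C6 a methylene carbon on both sides. On the left the group sits at the end of the ylide chain; on the right it sits on the ring carbon between N5 and C4. Either way it is directly on an atom whose bonds change, so C7 is one atom out from the new bond C6-C4.

Lower means more negative or less positive, and a lower member is named only where the two differ by more than 1.0 kcal/mol; structures are not part of the comparison: reactants and products are those of B3LYP-D3(BJ)/def2-SVP, and so are the harmonic frequencies; only the kind of energy changes; level and medium stay B3LYP-D3(BJ)/def2-SVP and the gas phase; one definition serves both members: right-hand side less left-hand side, taken between the separate, relaxed molecules of the two sides; in the free energies the temperature is 298.15 K and each molecule is an ideal gas at 1 atm; a product that is one molecule has less free motion than the two reactants had, and only the free energy counts that loss of entropy. In electronic energy the reaction energy of the acetyl member is -71.3 kcal/mol and that of the hydrogen member -86.5 kcal/mol: a difference of 15.2 kcal/mol, and the hydrogen member lies lower. In free energy the acetyl member shows a reaction energy of -54.2 kcal/mol, the hydrogen member one of -67.6 kcal/mol; the two differ by 13.4 kcal/mol, with the hydrogen member the lower. The hydrogen member's reaction energy less the acetyl member's equals the energy of an exchange on paper, in which the hydrogen member's reaction runs forwards and the acetyl member's backwards. From electronic energy to free energy, +17.1 kcal/mol is the shift of the acetyl member's reaction energy and +18.9 kcal/mol that of the hydrogen member's; the difference reads -15.2 kcal/mol in electronic energy and -13.4 kcal/mol in free energy and so changes by 1.8 kcal/mol. For 545 pairs from 374 reactions of the class, the median shift of a reaction energy is 17.7 kcal/mol in size, the median change of a difference 0.7 kcal/mol; eight in ten differences change by 1.6 kcal/mol or less; for the 468 pairs that can be ranked in electronic energy, the ranking in free energy is the same in 429, reversed in none and too close to call in 39; this pair was itself counted. In the case of one more pair from this class, carry the difference in electronic energy over unchanged; eight times out of ten the difference in free energy lies within 1.6 kcal/mol of that; in 429 of the 468 ranked pairs the lower member stays the same; one reaction energy alone shifts by 17.7 kcal/mol in the median, at least double the 0.7 kcal/mol of a difference; the counts compare one setting with the other and give no verdict on the harmonic treatment. Held against that rule, this pair's difference changes by 1.8 kcal/mol, outside the rule's 1.6 kcal/mol; the ranking is the same both times: the hydrogen member lies lower in electronic energy and in free energy.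

How often such an estimate holds was counted on some computed cases of the class; for further cases it may hold less often.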